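`[Rh+2:4]<-1<-2<-3<-4([O:6]C(=[O:1])C)(<-[c]5([c]1([c-]2(C)[c]3([c]45C)C)C)C)<-[n:2]1cc(c(=O)n(C)c1-c1[cH:5]cccc1OCC)C(=O)OCC>>[Rh+2:4]<-1<-2<-3<-4<-5([c:5]6cccc(c6-c6[n:2]1cc(C(OCC)=O)c(n6C)=O)OCC)(<-[c-]1([c]2([c]5([c]4([c]13C)C)C)C)C)<-[O:6]=C(C)[OH:1]` Start at the far end of this drawing, with the ethyl ester on the pyrimidinone ring. Walk around that ring past its carbonyl and past the nitrogen that carries a methyl group. The next ring carbon holds an aryl ring, with an ethoxy group at one ortho position and C5-H5 at the other. One step further lies N2, which lends electrons to Rh4. What else sits on the metal? In the starting complex Rh4 bears pentamethylcyclopentadienyl and acetate. The acetate reaches Rh4 through O6, and O1, its other oxygen, carries no bond to the metal. Which bonds change? In the drawing Rh4-C5 and H5-O1 form while C5-H5 breaks. The drawing shows a metalation of an aromatic carbon by rhodium, with the proton passed to a bound carboxylate. The whole is a cation with one charge, taken without a counterion. Coordinates and energies were produced by a neural network potential named OrbMol v2.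

The forecaster, who saw the drawing, the type of step and a note on the start, and no number, began with the metal. It took the bulky, electron-rich ring, N2 and O6 as the set around Rh4, and it cast O1 as the internal base. It reasoned that the cationic charge kept the metal electrophilic, drawing electron density from C5-H5 as O1 pulled the proton away, through a compact cyclic saddle point with metal-carbon bonding well developed and the proton roughly midway between C5 and O1. It judged the barrier moderate: the hold by N2 kept the aryl ring near the metal and promised a metallacycle, yet the start had to give up some conjugation and twist the rings, while the crowded metal and the methyl on the other ring nitrogen added strain. The ethoxy group, on the far ortho position, seemed only to enforce the twist and left C5 open, and the gas-phase cation pointed to a low barrier. For the end it weighed a strong metal-aryl bond against neutral acetic acid, held through O6, as a weaker ligand than anionic acetate, added some strain in the chelate, and settled on a step slightly uphill.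

Now the calculation. Where does the metal go? In the first minimum Rh4-C5 is 2.74 Å, at the transition state 2.25 Å, in the second minimum 2.06 Å. On Rh4-C5 in the transition structure the forecaster offered 2.20 Å, which is 0.05 Å too short. And the proton? C5-H5 passes from 1.09 Å in the first minimum to 1.36 Å at the saddle point. The forecast of 1.35 Å for C5-H5 at the saddle proved 0.01 Å too short. At the transition state H5-O1 is 1.29 Å, in the second minimum 0.98 Å. How straight is its path? The angle C5-H5-O1 measures 165° at the saddle point. What happens to the acetate's hold on the metal? In the first minimum Rh4-O6 is 2.04 Å, at the transition state 2.10 Å, in the second minimum 2.18 Å. Which angles frame the new bond? The angle O6-Rh4-C5 measures 101° in the transition structure. The angle N2-Rh4-C5 moves from 77° in the transition state to 78° in the second minimum.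

OrbMol v2 aims to copy ωB97M-V/def2-TZVPD, and a small network taught at this level on similar steps corrected the electronic energies. What do those energies say? Counting starts at the starting form, with gas-phase electronic energy. The step climbs over a barrier that comes to 10.2 kcal/mol. The path was followed from a single starting conformer. The barrier starts from the form with one free carboxylate arm, not from the chelate. On the barrier the forecaster named 14.0 kcal/mol, which is 3.8 kcal/mol too high. And where does the step end? Counted from the start, the final form is 1.8 kcal/mol lower. On the end minus the start the forecaster offered 2.0 kcal/mol, which is 3.8 kcal/mol too high. You also get a return barrier of 12.0 kcal/mol. Zero-point energy is left out of the electronic energies.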